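`[H]/[N:4]=[CH:6]/OC.C[CH2:5][CH:8](C)[NH2:9]`

A methoxy group and a hydrogen sit on C6, the carbon of the carbon-nitrogen double bond in `[H]/[N:4]=[CH:6]/OC`, and N4, the nitrogen of that double bond, bears one hydrogen. In the primary amine `C[CH2:5][CH:8](C)[NH2:9]`, C8 carries a methyl group, a hydrogen, the amino nitrogen N9 and the methylene carbon C5, which in turn bears a methyl group; N9 bears two hydrogens, one of them H9. No atom in either molecule carries a formal charge. The step is drawn as `[H]/[N:4]=[CH:6]/OC.C[CH2:5][CH:8](C)[NH2:9]>>[H]/[N:9]=[CH:8]/C.CO[CH:6]([NH2:4])[CH2:5]C`. What is called its class here: steps of two public data sets, computed anew, whose bonds form, break and change in order between the same elements and in the same pattern as this one's. Two bonds form in this step, C5-C6 and H9-N4, and two bonds break, C8-C5 and N9-H9. The carbon C5 is common to the carbon-carbon bond that breaks and the one that forms: the ethyl group leaves C8 and becomes attached to C6. The hydrogen H9 is likewise common to the two bonds to nitrogen, and it passes from N9 to N4. C8-N9 rises to a double bond, and C6-N4 drops to a single bond. At the saddle point the reacting atoms form a ring of six atoms, which runs through C5, C6, N4, H9, N9 and C8 and back to C5. The methoxy group on C6 and the methyl groups on C5 and C8 are not members of that ring. One product is `[H]/[N:9]=[CH:8]/C`, whose new double bond joins C8, now bearing a methyl group and a hydrogen, to N9, now bearing one hydrogen. The other is `C[CH2:5][CH:6]([NH2:4])OC`, in which C6 bears a hydrogen, the methoxy group, the new ethyl group and an amino group. Both barriers are electronic energies in the gas phase, counted from the separated molecules, on geometries from B3LYP-D3(BJ)/def2-SVP. The barrier of this step: 83.7 kcal/mol at B3LYP/def2-SVP; 75.8 kcal/mol at B3LYP-D3(BJ)/def2-SVP; the move, -7.9 kcal/mol. Its class, 88 steps computed alike, has a median of -7.2 kcal/mol for that change, with eight of ten from -8.4 kcal/mol to -5.7 kcal/mol: this step lies inside that span. The barrier at B3LYP/def2-SVP with the class's median added came within 1.5 kcal/mol of the barrier at B3LYP-D3(BJ)/def2-SVP in eight of ten or more of these steps: allow for as much on a next step of the class. This step's own sum, 76.5 kcal/mol, misses its barrier at B3LYP-D3(BJ)/def2-SVP by 0.7 kcal/mol: within the allowance; without the median added the miss is 7.9 kcal/mol; this step is one of the 88 steps counted.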